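`CC(C)[C:2]#[N+:4][O-:8].C/[CH:1]=[CH:3]/C=O>>CC(C)[C:2]1=[N:4][O:8][C@@H:3](C=O)[C@@H:1]1C`

`CC(C)[C:2]#[N+:4][O-:8].C/[CH:1]=[CH:3]/C>>CC(C)[C:2]1=[N:4][O:8][C@H:3](C)[C@H:1]1C`

The two reactions drawn here belong to one class: read from left to right, each is a 1,3-dipolar cycloaddition of a nitrile oxide to an alkene.

The single change: C3 carries a formyl group in the formyl member and a methyl group in the methyl member. Everything else in the two drawings is identical, apart from the handedness of the products, which is arbitrary, as each forms as a racemate. That group sits directly on a reacting atom: C3 is one end of the alkene and receives a new bond.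

The partner shared by both is an isopropyl nitrile oxide. The isopropyl group hangs on C2, and the chain runs C2, N4, O8, with a formal plus on N4 and a formal minus on O8. The other molecule is a trans alkene with its double bond between C1 and C3 and a methyl group on C1. In the formyl member that alkene is an unsaturated aldehyde, and in the methyl member a simple butene.

Two bonds form, the same in both members: C2-C1 and O8-C3. None is drawn as breaking. C1-C3 drops to a single bond, and C2-N4 goes from triple to double. The formal charges on N4 and O8 disappear.

Each product is a five-membered ring of C2, N4, O8, C3 and C1, a dihydroisoxazole with a carbon-nitrogen double bond. Isopropyl stays on C2 and methyl on C1, and C3 keeps the varied group. The formyl carbonyl is drawn unchanged in its product. C1 and C3 are stereocentres in both products.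

No lower barrier is named where the two lie within 1.0 kcal/mol; one set of geometries, from B3LYP-D3(BJ)/def2-SVP, serves both levels; all barriers here are electronic energies in the gas phase; the two barriers have the same kind of zero: the separated molecules.

The formyl member's barrier stands at 6.7 kcal/mol and the methyl member's at 10.0 kcal/mol at B3LYP-D3(BJ)/def2-SVP, a gap of 3.3 kcal/mol with the formyl member as the lower.

The barriers at B3LYP-D3(BJ)/def2-TZVP are 11.0 kcal/mol for the formyl member and 12.7 kcal/mol for the methyl member; the gap is 1.7 kcal/mol, and the lower barrier is the formyl member's.

Going from B3LYP-D3(BJ)/def2-SVP to B3LYP-D3(BJ)/def2-TZVP, the barrier of the formyl member moves by +4.3 kcal/mol, that of the methyl member by +2.7 kcal/mol; taken as the methyl member's barrier less the formyl member's, the gap is +3.3 kcal/mol at B3LYP-D3(BJ)/def2-SVP and +1.7 kcal/mol at B3LYP-D3(BJ)/def2-TZVP, a move of 1.6 kcal/mol.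

Taking the counted pairs of the class together, 781 pairs of 884 reactions, the median size of a barrier's move is 2.8 kcal/mol, that of a gap's move 0.3 kcal/mol; 0.7 kcal/mol or less is the move of eight gaps in ten; the order that is called at B3LYP-D3(BJ)/def2-SVP, in 445 pairs, stands at B3LYP-D3(BJ)/def2-TZVP in 378, is turned round in none and is too close to call in 67; this pair is among those counted.

When a further pair of the class is taken up, carry the gap over from B3LYP-D3(BJ)/def2-SVP to B3LYP-D3(BJ)/def2-TZVP unchanged and allow 0.7 kcal/mol, which covers eight cases of ten; a single barrier is another matter: its median move, 2.8 kcal/mol, is at least twice the gap's, 0.3 kcal/mol; what is counted is what the change of level does to a pair's gap, not the error of either level.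

Here the gap moves by 1.6 kcal/mol, which is beyond the allowance of 0.7 kcal/mol; the formyl member has the lower barrier at B3LYP-D3(BJ)/def2-SVP and at B3LYP-D3(BJ)/def2-TZVP alike: the order holds.

How often such an estimate holds was counted on some computed cases of the class; for further cases it may hold less often.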